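`C=C1C(N)=[CH:6][O:8][NH:4]1`

N4-C6 forms and C6-O8 breaks in the step `C=C1C(N)=[CH:6][O:8][NH:4]1>>C=C1C(N)=[CH:6][N@H+:4]1[O-:8]`. A carbon-nitrogen bond forms and a carbon-oxygen bond breaks: this pattern the step shares with the other members of its class, steps that start from one molecule, all from two public data sets, all recomputed alike. In the steps of one class the same bonds change and the same ones share an atom; the members have at most 10 non-hydrogen atoms.

The reactant is a five-membered ring of three carbons, N4 and O8, with N4 and O8 adjacent. N4 carries one hydrogen and is joined to a ring carbon bearing an exocyclic methylene group. That carbon is joined to a second ring carbon, which bears an amino group and is double-bonded to C6. C6 carries one hydrogen and is singly bonded to O8. C6 and N4 stand on either side of O8, two ring bonds apart, and all atoms of the reactant are neutral as drawn. In the product, the new N4-C6 bond closes a four-membered ring of N4, C6 and the two other ring carbons. N4 now bears four bonds, to C6, the methylene-bearing carbon, its hydrogen and O8, and has a formal positive charge; it is drawn as a stereocentre. O8 stands outside the ring, has N4 as its one neighbour and carries a formal negative charge.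

Counted from the minimum at the reactant end of the path: electronic energies, gas phase, geometries from B3LYP-D3(BJ)/def2-SVP throughout. This step's barrier is 89.4 kcal/mol at B3LYP/def2-SVP and 90.2 kcal/mol at B3LYP-D3(BJ)/def2-SVP: it moves by +0.8 kcal/mol. In its class, 120 steps computed alike, the same change comes to -0.8 kcal/mol in the median and to between -1.8 kcal/mol and -0.2 kcal/mol in eight of ten: this step lies over the upper end of that span. Between B3LYP/def2-SVP and B3LYP-D3(BJ)/def2-SVP the class moves by -0.8 kcal/mol in the median, less than the scatter around it: what counts on a next step of this class computed alike is the allowance, 1.0 kcal/mol around the barrier at B3LYP/def2-SVP with the median added: it held in eight of ten or more of these steps. Taken as it is, this step's barrier at B3LYP/def2-SVP misses the one at B3LYP-D3(BJ)/def2-SVP by 0.8 kcal/mol; with the median added the sum reads 88.6 kcal/mol and misses by 1.6 kcal/mol: outside the allowance; for this one step adding the median widens the miss. This step belongs to the 120 steps counted.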